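`Br[C:2]#[N+:7][O-:6].CC/[CH:4]=[CH:1]/[N+](=O)[O-]>>CC[C@@H:4]1[O:6][N:7]=[C:2](Br)[C@H:1]1[N+](=O)[O-]`

`Br[C:2]#[N+:7][O-:6].O=[N+]([O-])/[CH:1]=[CH:4]/C1CC1>>O=[N+]([O-])[C@@H:1]1[C:2](Br)=[N:7][O:6][C@H:4]1C1CC1`

The pair shown is made of two reactions of a single class: from left to right as drawn, a 1,3-dipolar cycloaddition of a nitrile oxide to an alkene each time.

One group separates the two reactions: the ethyl member carries an ethyl group on C4, and the cyclopropyl member carries a cyclopropyl group on that atom. On the left-hand side of each reaction stand two molecules. One is the nitrile oxide, in which C2 bears bromine and is triple-bonded to N7, while N7, with a positive formal charge, bears O6, with a negative one. The other is an alkene with a double bond C1-C4, a nitro group on C1 and the varied group on C4. On the right-hand side of each reaction stands one molecule, which contains a ring of five atoms: C1, C2, N7, O6 and C4. This molecule has two bonds that the left-hand side lacks, C2-C1 and O6-C4. C1-C4 drops to a single bond, C2-N7 is drawn as a double bond, and the formal charges on N7 and O6 are gone. The varied group sits directly on C4, an atom whose bonds change: on the left-hand side on a carbon of the double bond, on the right-hand side on a ring carbon bonded to O6.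

The structures of reactants and products were optimised once, at B3LYP-D3(BJ)/def2-SVP, and their harmonic frequencies come from that level too; the level B3LYP-D3(BJ)/def2-SVP and the gas phase are common to the four reaction energies; right-hand side less left-hand side, taken between the separate, relaxed molecules of the two sides: that is either member's reaction energy; two reaction energies within 1.0 kcal/mol of each other are too close to call; otherwise the more negative one is named as the lower; free energy is meant at 298.15 K, with each molecule as an ideal gas at 1 atm; where two molecules become one, the free motion of two is traded for vibration in one, and the entropy so lost puts the reaction energy in free energy above the electronic one. The reaction energies in electronic energy are -47.5 kcal/mol (the ethyl member) and -45.2 kcal/mol (the cyclopropyl member): a difference of 2.3 kcal/mol, and the ethyl member lies lower. Taken in free energy, the reaction energy is -31.4 kcal/mol in the ethyl member's case and -29.1 kcal/mol in the cyclopropyl member's; the difference comes to 2.3 kcal/mol, and the lower value belongs to the ethyl member. The difference, the cyclopropyl member's reaction energy less the ethyl member's, is itself a reaction energy: that of a formal exchange, the cyclopropyl member's reaction run forwards and the ethyl member's run backwards. From electronic energy to free energy, +16.1 kcal/mol is the shift of the ethyl member's reaction energy and +16.1 kcal/mol that of the cyclopropyl member's: the difference stays at +2.3 kcal/mol, the same to the tenth. Within the class (865 counted pairs from 961 reactions), by size, reaction energies shift by 17.2 kcal/mol in the median and differences change by 0.5 kcal/mol; eight in ten differences change by no more than 1.0 kcal/mol; ranking is possible in electronic energy for 624 pairs: in free energy the ranking comes out the same in 553, opposite in none, too close to call in 71; this pair was itself counted. On a further pair from this class, no correction is applied: the difference in electronic energy is taken over in free energy, and eight times out of ten that misses by 1.0 kcal/mol or less; the lower member stays the lower in 553 of 624 pairs that can be ranked; one reaction energy alone shifts by 17.2 kcal/mol in the median, at least double the 0.5 kcal/mol of a difference; the 1.0 kcal/mol reflects how the differences scatter, not how accurate the harmonic treatment is. In this pair the difference is the same to the tenth at both settings, within the rule's 1.0 kcal/mol; the ethyl member stays the lower member, in electronic energy and in free energy.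

How often such an estimate holds was counted on some computed cases of the class; for further cases it may hold less often.

On the same geometries the more reliable ωB97M-V/def2-TZVP gives electronic reaction energies of -54.2 kcal/mol for the ethyl member and -52.5 kcal/mol for the cyclopropyl member.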